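Start with the drawing, `F[Si:3](F)(F)[CH2:8]/[CH:7]=[CH:5]/c1ccc(Cl)cc1>>F[Si:3](F)(F)[C@@H:5](c1ccc(Cl)cc1)[CH:7]=[CH2:8]`, and with what sits where. On the left, silicon Si3 carries three fluorines and one carbon, the methylene C8. C8 is joined to C7, and C7 is double-bonded to C5, which gives a chain of three carbons with two hydrogens on C8 and one each on C7 and C5. C5, at the other end of the chain from silicon, carries a benzene ring, and that ring has a chlorine para to the point of attachment. The atoms to watch are Si3 and these three chain carbons: the fluorines are the neighbours on silicon, and the chlorophenyl ring is the neighbour on C5. Now the change. Silicon moves along the chain from one end to the other: Si3-C8 breaks and Si3-C5 forms in the same step. C8-C7 rises to a double bond, and C7-C5 drops to a single bond. What is new in the product: C5 bears silicon and is a stereocentre with four different groups, drawn as one configuration, and C8 is a bare methylene end with no silicon on it.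

This reaction's class has a card (the numbers of one class's reactions, counted together), which rests on 34 reactions of our own computing; each is, as drawn, a 1,3-silyl shift of an allylsilane; these reactions all start from an allylsilane with an (E) group at position 3 and three fluorines on silicon. All energies here are electronic, at ωB97M-V/def2-TZVP//B3LYP-D3(BJ)/def2-SVP in the gas phase, and a barrier is measured from the minimum at the reactant end of the path. Half of the card's barriers lie under 47.0 kcal/mol, half over it; the middle eight tenths reach from 44.6 kcal/mol to 50.2 kcal/mol. As an estimate for a member left out, the median of the others has a mean absolute error of 1.5 kcal/mol; for 71% of the members it lies within two kcal/mol. Without this reaction in the count the card's median, its estimate, is 47.0 kcal/mol. Computed for this reaction itself, the barrier is 47.5 kcal/mol. Held against the range that eight in ten of the card's barriers fill, this barrier lies inside it. The estimate came out 0.5 kcal/mol too low, a miss smaller than the card's mean error of 1.5 kcal/mol. At the saddle point, for Si3-C5 the card's middle eight tenths run from 2.14 Å to 2.20 Å, the card's estimate is 2.18 Å, the calculated length 2.18 Å; for Si3-C8 the card's middle eight tenths run from 2.15 Å to 2.23 Å, the card's estimate is 2.21 Å, the calculated length 2.23 Å.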